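`Cl[CH2:1][C:9]([CH:3]=[N+:5]=[N-:6])=[O:4]>>[N:6]#[N:5].Cl[CH2:1][CH:3]=[C:9]=[O:4]`

`O=[C:9]([CH:3]=[N+:5]=[N-:6])[CH2:1]c1ccncc1>>[N:6]#[N:5].O=[C:9]=[CH:3][CH2:1]c1ccncc1`

Taken from left to right as drawn, the one reaction is a Wolff rearrangement and so is the other.

Same in both: one molecule on the left-hand side, two on the right-hand side, and one set of labelled atoms whose bonds change. On the left, in the chloro member and the 4-pyridyl member alike, C9 is a carbonyl carbon, double-bonded to O4 and singly bonded to C1 and C3, and C3 carries the diazo unit N5 and N6. On the right stand dinitrogen, made of N5 and N6, and a ketene in which C3 and O4 are both double-bonded to C9.

Bond changes, told once for both: C1-C3 forms, a bond the left-hand side lacks. C1-C9 breaks, and C3-N5 breaks. C9-C3 rises to a double bond, and N5-N6 rises to a triple bond.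

The changed group is the one on C1: a chlorine atom in the chloro member, a pyridine ring joined through the carbon opposite its ring nitrogen in the 4-pyridyl member. On both sides it sits directly on C1, an atom whose bonds change. On the left, C1 stands between the group and C9; on the right, C1 stands between the group and C3. The ring nitrogen of the 4-pyridyl member is further off, four bonds from C1.

The level B3LYP-D3(BJ)/def2-SVP and electronic energy are common to the four reaction energies; right-hand side less left-hand side, taken between the separate, relaxed molecules of the two sides: that is either member's reaction energy; reaction energies are ranked with their signs, the more negative being the lower, and not ranked at 1.0 kcal/mol or less apart; structures are not part of the comparison: reactants and products are the gas-phase ones in both media.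

For the reaction energy in the gas phase the calculation returns -22.8 kcal/mol for the chloro member and -21.4 kcal/mol for the 4-pyridyl member: a difference of 1.4 kcal/mol, and the chloro member lies lower.

The chloro member's reaction energy in a conductor-like polarizable continuum model of toluene amounts to -22.2 kcal/mol, the 4-pyridyl member's to -20.0 kcal/mol; the two differ by 2.2 kcal/mol, with the chloro member the lower.

The difference, the 4-pyridyl member's reaction energy less the chloro member's, is what a formal exchange would cost or give: the 4-pyridyl member's reaction forwards together with the chloro member's backwards.

From the gas phase to the conductor-like model of toluene, +0.6 kcal/mol is the shift of the chloro member's reaction energy and +1.4 kcal/mol that of the 4-pyridyl member's; the difference between the two changes by 0.8 kcal/mol, from +1.4 kcal/mol to +2.2 kcal/mol.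

For this class the count runs over 135 pairs, which draw on 108 reactions: the median shift of a reaction energy is 1.4 kcal/mol in size, the median change of a difference 0.3 kcal/mol; eight in ten differences change by 0.6 kcal/mol or less; a lower member is named in the gas phase in 63 pairs; in the conductor-like model of toluene that member stays lower in 58, gives way in none, and the call is too close in 5; this pair was itself counted.

In the case of one more pair from this class, take the difference in the conductor-like model of toluene to be its value in the gas phase: within 0.6 kcal/mol of that value eight times out of ten; in 58 of the 63 ranked pairs the lower member stays the same; the 0.3 kcal/mol of a difference compares with 1.4 kcal/mol for a reaction energy on its own: at least double; the counts compare one setting with the other and give no verdict on the continuum model.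

The rule, applied to this pair, misses by 0.8 kcal/mol, outside the 0.6 kcal/mol allowed; in the gas phase as in the conductor-like model of toluene, the lower reaction energy belongs to the chloro member.

How often such an estimate holds was counted on some computed cases of the class; for further cases it may hold less often.

With the geometries unchanged, a better level, ωB97M-V/def2-TZVP, gives gas-phase reaction energies of -34.3 kcal/mol for the chloro member and -32.8 kcal/mol for the 4-pyridyl member.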